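Student: How high is the barrier for closing `[cH:1]1[cH:4][n:3][cH:2][cH:7][n:8]1` across the ring to `C1=N[C@H]2C=N[C@@H]12`, and what does the transition state look like?

Tutor: Let us begin where a forecaster began who saw only the two drawings. The forecaster thought that joining two carbons on opposite sides of a flat six-membered ring should be costly. It reasoned that the stabilization of the flat ring would have to be given up. It also reasoned that the product, with two fused four-membered rings, would lie high above the reactant. The forecaster judged the closure to be a forbidden one in the ground state, so it expected no smooth passage. From a product so high in energy the forecaster inferred that the transition state should be late. It expected that the two carbons would have to come close to each other before the new bond could pay anything back, and it guessed a length for C1-C2 on that reasoning. For the barrier, the forecaster reasoned that the forward climb should equal the energy of the product plus the barrier expected for reopening such a bicycle.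

Now read the drawings yourself. In `[n:3]1[cH:4][cH:1][n:8][cH:7][cH:2]1` the carbons C1 and C2 stand across the ring from each other, each between a carbon and a nitrogen. In `[N:3]1=[CH:4][C@@H:1]2[N:8]=[CH:7][C@H:2]12` they are bonded. C1-C2 forms, and it is the bond that the two four-membered rings share. Each small ring keeps one carbon-nitrogen double bond, C4-N3 in one and C7-N8 in the other. No bond breaks.

What does the calculation give for the geometry? It puts C1-C2 at 1.93 Å at the transition state, and it ends with C1-C2 at 1.55 Å at the product end of the path. On the course of the change, the path runs in one stage.

To ask how much of a bond exists at the saddle point we need a convention: charges are IAO charges and bond orders are Wiberg bond orders in the IAO basis, at B3LYP-D3(BJ)/def2-SVP. The calculation then gives C1-C2 with a bond order of 0.56 at the transition state, and C1-C2 has covered 51% of the way to its product bond order. For the two carbon-nitrogen bonds just named, the calculation gives C4-N3 with a bond order of 1.61 and C7-N8 with a bond order of 1.79. The two carbons being joined can also be asked about their charges. The calculation gives C1 with a charge of -0.14 e and C2 with a charge of 0.11 e.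

Now the energies, again with a convention stated once: energies are given in electronic energy at ωB97M-V/def2-TZVP//B3LYP-D3(BJ)/def2-SVP in the gas phase, unless something else is named, and a barrier is counted from the minimum at the reactant end of the path. For the whole step the calculation gives a reaction energy of 67.4 kcal/mol in electronic energy between the minima at the two ends of the path at ωB97M-V/def2-TZVP//B3LYP-D3(BJ)/def2-SVP in the gas phase. For your main question it gives a barrier of 95.6 kcal/mol in electronic energy above the minimum at the reactant end of the path at ωB97M-V/def2-TZVP//B3LYP-D3(BJ)/def2-SVP in the gas phase.

That leaves the three guesses, one at a time. On the length of the new bond, the blind forecast of 2.05 Å for C1-C2 at the transition state came out 0.12 Å too long, which counts as a hit. On where the saddle point lies along the path, the blind forecast that the transition state would be late does not hold: the saddle point is central. On the height of the climb, the blind forecast of 88.0 kcal/mol for the barrier in electronic energy above the minimum at the reactant end of the path at ωB97M-V/def2-TZVP//B3LYP-D3(BJ)/def2-SVP in the gas phase came out 7.6 kcal/mol too low.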